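Which groups sit at the reacting atoms? The step as drawn is `FC(F)(F)[C:5]#[N+:3][O-:6].CC[C:8](C)=[S:4]>>CC[C@:8]1(C)[O:6][N:3]=[C:5](C(F)(F)F)[S:4]1`.

As drawn, from left to right, this step is a 1,3-dipolar cycloaddition of a nitrile oxide to a thiocarbonyl group.

What are the two molecules on the left? One is the nitrile oxide `[O-:6][N+:3]#[C:5]C(F)(F)F`, a chain of C5, N3 and O6. A trifluoromethyl group sits on C5, a triple bond joins C5 and N3, N3 carries a formal plus charge and O6 a formal minus charge. The other is `CC[C:8](C)=[S:4]`. Its thiocarbonyl carbon, C8, bears a methyl group and an ethyl group and is double-bonded to S4.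

What stands on the right? One molecule, `CC[C@:8]1(C)[O:6][N:3]=[C:5](C(F)(F)F)[S:4]1`, with a ring of five atoms in the order C8, O6, N3, C5, S4. It carries no formal charges.

Which bonds are new? C5-S4 forms, and O6-C8 forms.

Which bonds are gone? No link between two atoms disappears from the drawing. C5-N3, triple on the left, is double on the right, and S4-C8 drops to a single bond.

What does C8 carry on the right? Four different groups: O6, S4, the methyl group and the ethyl group, and the drawing gives this centre one configuration.

All energies are electronic energies in the gas phase; both levels are run on one set of geometries, from B3LYP-D3(BJ)/def2-SVP; each reaction energy is taken between the separate, relaxed molecules of the two sides.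

This step's reaction energy reads -46.1 kcal/mol at B3LYP-D3(BJ)/def2-SVP and -53.6 kcal/mol at ωB97M-V/def2-TZVP, a shift of -7.5 kcal/mol.

Within the class, over 71 counted steps, shifts run from -9.4 kcal/mol to -6.5 kcal/mol in eight cases of ten, with a median of -7.5 kcal/mol; among those counted, this step lies inside that span.

As to a further step of the class, the class's rule gives its reaction energy at ωB97M-V/def2-TZVP as the one at B3LYP-D3(BJ)/def2-SVP less 7.5 kcal/mol, allowing 1.9 kcal/mol (how far the span above reaches from its median); the margin tells how well the one level can stand in for the other in this class, not how accurate either is.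

Worked on this step, -46.1 kcal/mol less 7.5 kcal/mol makes -53.6 kcal/mol: the value at ωB97M-V/def2-TZVP, to the tenth.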